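Notes to self on the hydrogen shift in `[CH2:4]=[CH:3]/[CH:2]=[CH:6]\[C@@H:7](C)C1CCCC1`. What the forecaster could see: the two drawn structures, the list of changing bonds, the method and the medium. What it could not see: any energy, any length, any bond order from the calculation.

Reading the drawing is free for anyone. C7 carries H7, a methyl group and a cyclopentyl ring, and it is joined to C6. From C6 the chain runs through C2 and C3 to the methylene end C4. H7-C7 breaks and H7-C4 forms. C7-C6 rises to a double bond and C2-C3 rises to a double bond. C6-C2 drops to a single bond and C3-C4 drops to a single bond. The result is `[CH3:4]/[CH:3]=[CH:2]\[CH:6]=[C:7](\C)C1CCCC1`, with H7 now part of a methyl group at the old chain end.

Now the reasoning toward the guesses. The forecaster reasoned that the alkyl groups on C7 would stabilise whatever partial radical or allylic character develops there on the way over. It expected the product to lie below the reactant, since the new diene would carry an extra substituent on its double bond. The forecaster concluded that both effects should bring the barrier below that of the unsubstituted parent shift. For the geometry, the forecaster pictured the migrating hydrogen roughly midway between its two carbons, and it expected both distances to be stretched beyond a normal bond to hydrogen. It thought the downhill energy and the tertiary donor carbon should tilt things slightly toward the reactant side, so that H7-C7 would stay a little shorter than H7-C4. The forecaster judged that this tilt would be too small to matter for the classification, and its guess for the transition state was central.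

On to the numbers, geometry before energy. In the optimised saddle point I find H7-C4 measuring 1.43 Å at the transition state. For this forming bond, the forecast of 1.46 Å for H7-C4 was 0.03 Å too long, which counts as a hit. The other contact of the hydrogen comes out as H7-C7 measuring 1.45 Å, set against H7-C7 measuring 1.10 Å at the reactant end of the path. The blind forecast of 1.40 Å for H7-C7 at the transition state was 0.05 Å too short, which counts as a hit.

Next question: how far has each bond come? A convention to fix beforehand: charges are IAO charges and bond orders are Wiberg bond orders in the IAO basis, at B3LYP-D3(BJ)/def2-SVP. The computed structure has a bond order of 0.47 for H7-C4 at the transition state and a bond order of 0.44 for H7-C7. In terms of progress, H7-C4 has made 49% of its change in bond order, and H7-C7 has made 52% of its change in bond order. On the look of the saddle point, the blind forecast that the transition state would be central holds: the transition state is central.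

Last, how high is the climb? Convention for energies: unless something else is named, an energy here is an enthalpy at ωB97M-V/def2-TZVP on geometries from B3LYP-D3(BJ)/def2-SVP in the gas phase, and a barrier is counted from the reactant at its lowest located minimum. The calculation gives a 37.3 kcal/mol barrier in enthalpy above the reactant at its lowest located minimum at ωB97M-V/def2-TZVP//B3LYP-D3(BJ)/def2-SVP in the gas phase. Set beside that value, the blind forecast of 32.0 kcal/mol for the barrier in enthalpy above the reactant at its lowest located minimum at ωB97M-V/def2-TZVP//B3LYP-D3(BJ)/def2-SVP in the gas phase was 5.3 kcal/mol too low.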